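`C/[N+:5]([CH2-:6])=[CH:8]/C#N.C/[CH:4]=[CH:7]/C=O`

Two carbon-carbon bonds have to be made in this case: C8-C4 forms and C6-C7 forms. No bond of either partner is broken outright. The full equation is `C/[N+:5]([CH2-:6])=[CH:8]/C#N.C/[CH:4]=[CH:7]/C=O>>C[N:5]1[CH2:6][C@H:7](C=O)[C@@H:4](C)[C@@H:8]1C#N`.

The first partner, `C/[N+:5]([CH2-:6])=[CH:8]/C#N`, carries a formal positive charge on N5 and a formal negative charge on the methylene carbon C6. N5 also bears a methyl group and is drawn with a double bond to C8, the carbon that holds the cyano group. The second partner, `C/[CH:4]=[CH:7]/C=O`, is an alkene in which C4 bears a methyl group and C7 bears the aldehyde group. In the product `C[N:5]1[CH2:6][C@H:7](C=O)[C@@H:4](C)[C@@H:8]1C#N` the atoms N5, C6, C7, C4 and C8 make up a five-membered ring, and the formal charges are gone. C4-C7, drawn double in the alkene, drops to a single bond, and so does N5-C8. The arrangement treated is the exo one, with the alkene partner s-trans.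

The drawings leave several matters open. How many stages does the path have? Where on it does the transition state lie? How high is the barrier? How long are the two new bonds at chosen points of the path?

Two conventions are needed for what comes next. Throughout, by bond order is meant the Wiberg bond order in the IAO basis. As for energies, what follows is electronic energy at B3LYP-D3(BJ)/def2-SVP in the gas phase wherever nothing else is named, with each barrier counted from the complex of the two partners.

On the number of stages, the path has a single stage.

The path is now followed from the reactant end, with attention on the two carbon-carbon distances that have to close. In the calculation, at 26% of the stretch of the path in which the bonds change the electronic energy at B3LYP-D3(BJ)/def2-SVP in the gas phase is 8.1 kcal/mol above the complex of the two partners, with C8-C4 at 2.56 Å (bond order 0.16), C6-C7 at 2.62 Å (0.12).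

The next thing to locate is the top of the profile. According to the computed path, the transition state comes at 42% of the stretch of the path in which the bonds change, and judged by how far the bond changes have come, the transition state is early. The climb to it comes out as a 9.8 kcal/mol barrier in electronic energy above the complex of the two partners at B3LYP-D3(BJ)/def2-SVP in the gas phase. A single-point energy on the same geometries yields a 9.9 kcal/mol barrier in electronic energy above the complex of the two partners at ωB97M-V/def2-TZVP//B3LYP-D3(BJ)/def2-SVP in the gas phase.

Beyond the top, the quantities to look at are again the energy and the pair of forming bonds, each with its length and its bond order. Here at 49% of the stretch of the path in which the bonds change the electronic energy at B3LYP-D3(BJ)/def2-SVP in the gas phase is 9.3 kcal/mol above the complex of the two partners, with C8-C4 at 2.24 Å (bond order 0.41), C6-C7 at 2.33 Å (0.34).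

What remains is the place at which each new bond passes the midpoint of its own change. For the bond at the carbon bearing the cyano group, C8-C4 reaches half of its change at 54% of the stretch of the path in which the bonds change. For the bond at the methylene carbon, C6-C7 reaches half of its change at 60% of that stretch.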